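`C[C:6](C)=[CH2:2].C=[C:5]=[CH:3][CH:8](C)N`

A ring of six reacting atoms at the saddle point carries every bond change of this step: H8, C2, C6, C5, C3 and C8, closed through the bond from C8 back to H8. The partners are the alkene `[CH2:2]=[C:6](C)C` and the allene `C=[C:5]=[CH:3][CH:8](C)N`. H8 starts on C8 of the allene and ends on C2, the methylene end of the alkene, while C6 attaches to C5, the central allene carbon. In bond terms, C2-H8 forms, C6-C5 forms and C8-H8 breaks. C8-C3 rises to a double bond, C5-C3 drops to a single bond, and C6-C2 drops to a single bond. The product is `C=[C:5](/[CH:3]=[C:8](/C)N)[C:6](C)(C)[CH3:2]`: C6 now carries three methyl groups, C5 keeps its terminal methylene group, and C8 still bears its methyl and amino groups. The saddle point and the minima on both sides were optimised at B3LYP-D3(BJ)/def2-SVP, in the gas phase, and each further level is a single point on those geometries. How high is the barrier at the geometry's own level? What does each further level give, and in which direction and by how much does its number differ? Barriers are counted from the separated molecules; unless something else is named they are given in electronic energy, in the gas phase, at B3LYP-D3(BJ)/def2-SVP. At the level of the optimisation, the step has a 29.1 kcal/mol barrier in electronic energy above the separated molecules at B3LYP-D3(BJ)/def2-SVP in the gas phase. The first single point keeps the basis set of the optimisation. On the same geometries, the calculation finds a 38.1 kcal/mol barrier in electronic energy above the separated molecules at B3LYP/def2-SVP//B3LYP-D3(BJ)/def2-SVP in the gas phase. In electronic energy in the gas phase, the change from B3LYP-D3(BJ)/def2-SVP to B3LYP/def2-SVP//B3LYP-D3(BJ)/def2-SVP raises the barrier, counted from the separated molecules, by 9.0 kcal/mol. The second single point differs in both functional and basis set. For this step, the computed value is a 38.7 kcal/mol barrier in electronic energy above the separated molecules at ωB97M-V/def2-TZVP//B3LYP-D3(BJ)/def2-SVP in the gas phase. In electronic energy in the gas phase, the change from B3LYP-D3(BJ)/def2-SVP to ωB97M-V/def2-TZVP//B3LYP-D3(BJ)/def2-SVP raises the barrier, counted from the separated molecules, by 9.7 kcal/mol.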